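What becomes of the silyl group on this bromophenyl-substituted ring, and what barrier goes with that step?

Begin with what sits on the ring: a silyl group on one ring carbon and a para-bromophenyl group on another, with one ring carbon between them, in the reaction `Brc1ccc([C:5]2=[CH:9][C@H:3]([SiH3:7])[CH:6]=[CH:4]2)cc1>>Brc1ccc([C:5]2=[CH:4][C@@H:6]([SiH3:7])[CH:3]=[CH:9]2)cc1`. As drawn, from left to right, this step is a [1,5]-sigmatropic shift of a silyl group around a cyclopentadiene ring.

The ring of the reactant has five carbons. C3 is its one saturated carbon: it bears the silyl group, through Si7, and one hydrogen, and its ring neighbours are C9 and C6. Si7 carries three hydrogens besides its bond to C3. The bromophenyl group stands on C5, which has no hydrogen and lies between C9 and C4. C9, C6 and C4 bear one hydrogen each. The two ring double bonds are C5-C9 and C6-C4, and C4-C5 is the single bond that joins them. The bromine stands para to the bond from the aryl group to C5, and no bond of the aryl group changes.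

Silicon changes its carbon in this step: Si7-C3 breaks and Si7-C6 forms, and C6 is a direct neighbour of C3. Within the ring, C3-C9 rises to a double bond and C4-C5 rises to a double bond, while C6-C4 drops to a single bond and C5-C9 drops to a single bond. The product has C6 as its saturated carbon, bearing the silyl group and one hydrogen, and C3 now bears a hydrogen alone. Written without labels, the two structures share one connectivity and differ in the configuration at the silyl-bearing carbon.

Electronic energies in the gas phase, barriers from the reactant at its lowest located minimum; both levels on geometries from B3LYP-D3(BJ)/def2-SVP. This step's barrier reads 14.3 kcal/mol at B3LYP-D3(BJ)/def2-SVP and 14.2 kcal/mol at B3LYP-D3(BJ)/def2-TZVP, a move by -0.1 kcal/mol. Over 212 steps of the class, computed alike, that change has a median of -0.1 kcal/mol; its middle eight tenths run from -0.5 kcal/mol to +0.3 kcal/mol: this step lies inside that span. Between B3LYP-D3(BJ)/def2-SVP and B3LYP-D3(BJ)/def2-TZVP the class's median move is small, -0.1 kcal/mol: on a next step of this class computed alike it is the allowance that counts: 0.4 kcal/mol around the barrier at B3LYP-D3(BJ)/def2-SVP with the median added, as in eight of ten or more of these steps. For this step the sum is 14.2 kcal/mol and the barrier at B3LYP-D3(BJ)/def2-TZVP 14.2 kcal/mol: 0.0 kcal/mol apart, within the allowance.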